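`C[C:7](C)=[C:3]=O.C1C[CH:1]=[CH:5]1>>C[C:7]1(C)[C:3](=O)[C@H:5]2CC[C@@H:1]12`

`C[C:7](Cl)=[C:3]=O.C1C[CH:1]=[CH:5]1>>C[C@:7]1(Cl)[C:3](=O)[C@@H:5]2CC[C@H:1]12`

The two reactions shown share their class: either one, taken from left to right as drawn, is a [2+2] cycloaddition of a ketene with an alkene to a cyclobutanone.

Both reactions have cyclobutene on the left-hand side, with its double bond between C1 and C5, beside a ketene whose cumulated double bonds run from C7 through C3 to oxygen. On the right-hand side of both stands a cyclobutanone with C3 as its carbonyl carbon, fused to the cyclobutene's former ring through C1-C5. The right-hand side has two new bonds, C7-C1 and C3-C5, which close a four-membered ring of C7, C3, C5 and C1. C7-C3 and C5-C1 each drop to a single bond. In the methyl member the ketene carries two methyl groups on C7; in the chloro member it carries one methyl group and a chlorine atom there. The one changed group, methyl in the methyl member and chloro in the chloro member, sits directly on C7, an atom whose bonds change, on both sides of the reaction.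

The four reaction energies are electronic energies, computed for the gas phase; structures are not part of the comparison: reactants and products are those optimised at B3LYP-D3(BJ)/def2-SVP for both levels; which member has the lower, that is the more negative, reaction energy is said only for differences above 1.0 kcal/mol; right-hand side less left-hand side, taken between the separate, relaxed molecules of the two sides: that is either member's reaction energy.

The methyl member has a reaction energy of -33.2 kcal/mol at B3LYP-D3(BJ)/def2-SVP, the chloro member one of -39.1 kcal/mol, so that the chloro member lies 5.9 kcal/mol lower.

At ωB97M-V/def2-TZVP the methyl member shows a reaction energy of -34.1 kcal/mol, the chloro member one of -39.4 kcal/mol, so that the chloro member lies 5.3 kcal/mol lower.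

On paper, the chloro member's reaction forwards and the methyl member's backwards add up to an exchange, whose energy is the chloro member's reaction energy less the methyl member's.

The methyl member's reaction energy shifts by -0.9 kcal/mol between B3LYP-D3(BJ)/def2-SVP and ωB97M-V/def2-TZVP; the chloro member's shifts by -0.3 kcal/mol: the difference goes from -5.9 kcal/mol to -5.3 kcal/mol, a change of 0.6 kcal/mol.

For 40 counted pairs from 53 reactions of the class, the median sizes are 0.8 kcal/mol for the shift of a reaction energy and 0.4 kcal/mol for the change of a difference; in eight pairs out of ten the change stays at 0.7 kcal/mol or less; of 36 pairs with a lower member at B3LYP-D3(BJ)/def2-SVP, that member is still the lower at ωB97M-V/def2-TZVP in 36, the other one in none, and the call is too close in none; this pair is one of the pairs counted for the class.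

Looking ahead to the next pair of this class, carry the difference at B3LYP-D3(BJ)/def2-SVP over unchanged; eight times out of ten the difference at ωB97M-V/def2-TZVP lies within 0.7 kcal/mol of that; of the 36 ranked pairs the ranking survives in 36; single reaction energies are shifted at least twice as much, 0.8 kcal/mol against 0.4 kcal/mol in the median; whether either level is right in itself, these counts do not say.

Held against that rule, this pair's difference changes by 0.6 kcal/mol, within the rule's 0.7 kcal/mol; and the chloro member keeps the lower reaction energy from B3LYP-D3(BJ)/def2-SVP to ωB97M-V/def2-TZVP.

How often such an estimate holds was counted on some computed cases of the class; for further cases it may hold less often.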